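What can be read off the drawings alone? The methyl member is `[H]/N=[C:4]([C:7](C)=O)/[C:9](C)=[N:6]/C` and the amino member is `[H]/N=[C:4]([C:7](C)=O)/[C:9](C)=[N:6]/N`. In each, the acetyl carbon C7 is bonded to the imine carbon C4. C4 is bonded to C9, and C9 is double-bonded to N6. The products are `C[N:6]([C:7](C)=O)[C:9](C)=[C:4]=N` and `C[C:7](=O)[N:6](N)[C:9](C)=[C:4]=N`. Between reactant and product C7-N6 forms and C4-C7 breaks, and the four atoms C4, C7, N6 and C9 make up the ring of the transition state. The one group that varies sits directly on N6, an atom that gains a bond.

What would one make of that change without any number? The forecaster reasoned that N6 attacks C7 with its lone pair and that the barrier should depend on how good a nucleophile N6 is. It reasoned that a second lone pair next to the attacking one would push that pair up in energy. A methyl group was expected to offer no comparable help. The forecaster thought that the amino group would also stabilise the reactant by conjugation, but it judged that this would weigh less. The amino member was therefore expected to have the easier shift, by a clear margin.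

Before any energy is quoted, its convention has to be known: barriers are counted from the reactant as the data set optimised it on its own; unless something else is named they are given in electronic energy, in the gas phase, at B3LYP-D3/TZVP. The energies are the RGD1 data set's own, at B3LYP-D3/TZVP; the set assigned each saddle point to its reaction with a trained classifier and reports no path followed from any of them at a DFT level; bond orders and charges are ours, at B3LYP-D3(BJ)/def2-SVP on the data set's geometries. On the two barriers side by side: the blind forecast that the amino member would have the lower barrier does not hold: the barrier in electronic energy at B3LYP-D3/TZVP in the gas phase (above the reactant as the data set optimised it on its own) for the amino member, 59.2 kcal/mol, is higher than that for the methyl member, 50.7 kcal/mol. The calculation gives the difference directly: the barrier in electronic energy at B3LYP-D3/TZVP in the gas phase (above the reactant as the data set optimised it on its own) of the amino member lies 8.5 kcal/mol above that of the methyl member. On the size of the gap: the blind forecast of 2.5 kcal/mol for the gap by which the amino member would lie below the other, both barriers taken in electronic energy at B3LYP-D3/TZVP in the gas phase (above the reactant as the data set optimised it on its own), came out 11.0 kcal/mol too large.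

What does each saddle point look like? The group stands on N6. The bond to ask about next is C7-N6, and the calculation finds that C7-N6 at the transition state of the methyl member, 1.54 Å, and that bond at the transition state of the amino member, 1.57 Å, are about the same. Then comes the bond that C7 gives up, where the calculation finds that C4-C7 at the transition state of the methyl member, 2.36 Å, is longer than that bond at the transition state of the amino member, 2.24 Å.

How far have the bonds changed, and where does the charge sit? One needs to know what these words mean here: bond orders are Wiberg bond orders in the IAO basis and charges are IAO charges, at B3LYP-D3(BJ)/def2-SVP on the data set's geometries. By that count the transition state is late in both members, and at the transition state of the amino member, C4-C7 and C7-N6 are about equally far along. On the substituted nitrogen the calculation finds that the charge on N6 at the transition state of the methyl member, -0.10 e, is more negative than that at the transition state of the amino member, -0.01 e. On the carbon that C7 departs from, the charge on C4 at the transition state of the methyl member, -0.18 e, is more negative than that at the transition state of the amino member, -0.07 e. On the migrating carbon itself, the charge on C7 at the transition state of the methyl member, 0.42 e, is more positive than that at the transition state of the amino member, 0.39 e.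

What does the product side cost? According to the calculation, the reaction energy in electronic energy at B3LYP-D3/TZVP in the gas phase (between the molecules of the two sides, each as the data set optimised it on its own) for the amino member, 8.0 kcal/mol, is higher than that for the methyl member, 3.3 kcal/mol.

Which distance at the transition state goes with the barrier in this pair?

In this pair the lower barrier in electronic energy at B3LYP-D3/TZVP in the gas phase goes with the longer C4-C7 distance at the transition state.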